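`CC(=O)[CH:2]=[N+:1]=[N-:3].C[C:4](C)=[N:6]CC#N`

In the reaction as drawn, an acetyl group and a hydrogen stand on C2, two methyl groups on C4 and a cyanomethyl group on N6: `CC(=O)[CH:2]=[N+:1]=[N-:3].C[C:4](C)=[N:6]CC#N>>CC(=O)[C@@H:2]1[N:1]=[N:3][N:6](CC#N)[C:4]1(C)C`. As drawn, from left to right, this step is a 1,3-dipolar cycloaddition of a diazo compound to an imine. The diazo compound is `CC(=O)[CH:2]=[N+:1]=[N-:3]`, a chain of C2, N1 and N3 joined by two double bonds, with the formal positive charge on N1 and the formal negative charge on the terminal N3. The imine is `C[C:4](C)=[N:6]CC#N`: C4 and N6 share a double bond, and the methylene carbon of the cyanomethyl group links N6 to the cyano group. The product `CC(=O)[C@@H:2]1[N:1]=[N:3][N:6](CC#N)[C:4]1(C)C` is a neutral ring of five atoms, C2, N1, N3, N6 and C4, with a double bond between N1 and N3. Two new bonds stand in it: C2-C4 forms between the diazo carbon and the imine carbon, and N3-N6 forms between the terminal diazo nitrogen and the imine nitrogen. C2-N1 drops to a single bond, and C4-N6 drops to a single bond. In the product, N6 has three single bonds, to N3, C4 and the methylene carbon. C2 bears four different substituents and is drawn with one defined configuration. Reaction energies are differences between the separate, relaxed molecules of the two sides; the comparison is of electronic energies in the gas phase; one set of geometries, optimised at B3LYP-D3(BJ)/def2-SVP, serves both levels. This step's reaction energy is -17.5 kcal/mol at B3LYP-D3(BJ)/def2-SVP and -19.5 kcal/mol at ωB97M-V/def2-TZVP; the shift is -2.0 kcal/mol. In this class, with 68 steps counted, the median shift is -2.1 kcal/mol, with eight of ten between -3.3 kcal/mol and -1.1 kcal/mol; among those counted, this step lies inside that span. With a further step of this class in hand, the class's rule gives that step's reaction energy at ωB97M-V/def2-TZVP as the one at B3LYP-D3(BJ)/def2-SVP less 2.1 kcal/mol; 1.2 kcal/mol is the margin (how far that span reaches from its median); such a margin covers the move from one level to the other and says nothing of the error left at the second. For this step the rule yields -17.5 kcal/mol less 2.1 kcal/mol, that is -19.6 kcal/mol, where ωB97M-V/def2-TZVP gives -19.5 kcal/mol, a gap of 0.1 kcal/mol, inside the margin.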